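Begin with the ring of atoms in which the bonds change, and read it off the reaction `C[O:2]/[C:3](O)=[C:6](/N)[C:8]#N>>C[O:2][C:8]#N.N[C:6]#[C:3]O`: at the saddle point the reacting atoms O2, C3, C6 and C8 form a ring of four atoms. The class of this step gathers steps that start from one molecule, drawn from a public data set and recomputed at one level, in each of which, as here, a carbon-oxygen bond forms, a carbon-carbon bond breaks, a carbon-oxygen bond breaks and a carbon-carbon double bond becomes a triple bond. Membership goes by the changing bonds and by which of them share an atom, not by what else the molecule bears; the largest member has 10 non-hydrogen atoms.

What do you have at the start? You have one open-chain molecule, `C[O:2]/[C:3](O)=[C:6](/N)[C:8]#N`, built on the double bond between C3 and C6. C3 bears two oxygens: O2, which carries a methyl group, and the oxygen of a hydroxyl group. C6 bears an amino group and a cyano group, whose carbon is C8. As drawn, O2 and C8 stand on the same side of the double bond, and the amino group stands across from O2.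

Which bonds change? On the oxygen side, C3-O2 breaks and O2-C8 forms, so O2 changes its carbon partner. On the cyano side, C6-C8 breaks, and C8 parts from the carbon that held it. And what of C3-C6? It becomes a triple bond.

What comes out? You get two molecules. One is methyl cyanate, `COC#N`, in which the methoxy oxygen now bears the cyano group. The other is `N[C:6]#[C:3]O`, an alkyne with the amino group on C6 and the hydroxyl group on C3.

B3LYP-D3(BJ)/def2-SVP for energies, geometries and harmonic frequencies alike, an ideal gas at 298.15 K and 1 atm; in this class one molecule passes through the saddle point, and barriers count from the minimum at the reactant end of the path. Three terms lead from the electronic barrier to the free energy of activation: zero-point energy, thermal enthalpy, and minus the temperature times the entropy, each as a change. This step has an electronic barrier of 85.8 kcal/mol; in free energy it stands at 84.2 kcal/mol: a correction of -1.6 kcal/mol. 78 of this class's steps give a median correction of -3.0 kcal/mol; their middle four fifths span -4.5 kcal/mol to -2.0 kcal/mol; the step told here lies over that range. With only the electronic barrier of a further step in hand: take off 3.0 kcal/mol, keep 1.5 kcal/mol as margin; at least four of five counted steps lay inside. Here: 82.8 kcal/mol with the median correction, 84.2 kcal/mol by the calculation: 1.4 kcal/mol apart, inside the margin; the margin is the longer of that range's two sides from the median, so a step beyond the end nearer the median can still lie inside it.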